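A: The forecaster thought of the ring before anything else. Here is what it saw: `O1[C@@H]([C@H]([C@@H]([C@H]2O[C@@H]([c:7]3[cH:5]cc(OC)[c:6]([cH:9]3)[O:4][CH2:1][CH:11]=[CH2:2])OC[C@H]12)O)O)O>>[CH:5]1C=C([C:6]([C@@H:9]([CH2:2][CH:11]=[CH2:1])[C:7]=1[C@@H]1O[C@@H]2[C@@H](O)[C@@H]([C@@H](O)O[C@H]2CO1)O)=[O:4])OC`

B: What are we looking at?

A: As drawn, the step is a Claisen shift of an allyl aryl ether.

B: Which bonds change as drawn?

A: C1-O4 breaks and C2-C9 forms, a new bond from the allyl end C2 to the ring carbon C9. In the product, C9 carries a hydrogen and the allyl group, whose double bond has moved from C2-C11 to C1-C11, and C6 is a ketone carbon bearing O4, in a ring that is no longer aromatic.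

B: What did the forecaster make of the ring?

A: The forecaster reasoned that the ring would give up its benzene character at the saddle point. It expected only partial bonding in return, and it argued that the barrier should come from that cost.

B: And the groups on the ring?

A: The forecaster expected small effects from them. The methoxy group should do little at C9. The acetal on C7 should press only slightly on the forming bond. The sugar hydroxyl groups should be spectators. The forecaster concluded that the barrier should lie close to that of a plain allyl aryl ether.

B: What did it picture at the transition state?

A: The forecaster pictured both partial bonds as stretched. It reasoned that C1-O4 should be drawn out past its normal length. It judged that C2-C9 should be the longer of the two, since carbon-carbon bonding would stay weak under the cost to the ring.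

B: Now the calculation. What stands behind its numbers?

A: OrbMol v2 (a neural network potential) supplied the energies and geometries. Barriers count from the minimum at the start of the path, as gas-phase electronic energy.

B: How high is the step?

A: The calculation arrives at a barrier that comes to 36.4 kcal/mol. The blind guess of 36.0 kcal/mol for the barrier came out 0.4 kcal/mol too low. The path was followed from one starting conformer.

B: And the product side?

A: Next comes a reaction energy that comes to 7.4 kcal/mol between the path's two minima.

B: How far have the bonds changed at the saddle point?

A: GFN2-xTB yielded the bond orders, of Wiberg's kind. The two bonds of the drawing show a C2-C9 bond order of 0.36 in the transition state and a C1-O4 bond order of 0.34.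

B: And the bonds around them?

A: Within the ring, the transition state has a C6-C9 bond order of 1.22, a C9-C7 bond order of 1.22 and a C7-C5 bond order of 1.57. Outside the ring, the same structure has an O4-C6 bond order of 1.45, a C11-C1 bond order of 1.47 and a C2-C11 bond order of 1.46.

B: Now the lengths, beginning with the bond that breaks.

A: The reactant has C1-O4 at 1.44 Å at the reactant end of the path, and the optimised saddle point has a C1-O4 length of 2.04 Å at the saddle. The guess of 2.25 Å for C1-O4 came out 0.21 Å too long.

B: And the bond that forms?

A: The product has C2-C9 at 1.56 Å at the product end, and the saddle point has C2-C9 of length 2.14 Å at the transition state. The guess of 2.35 Å for C2-C9 was 0.21 Å too long. The potential was built to copy ωB97M-V/def2-TZVPD. A correction fitted to DFT on related steps lowered the energy of the saddle point by three tenths of a kcal/mol.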